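`C/[N+:3]([CH2-:8])=[CH:6]/[C:7](C)=[O:10].Br[C:5]#[CH:4]>>C[N:3]1[CH2:8][CH:4]=[C:5](Br)[C@H:6]1[C:7](C)=[O:10]`

`C=C/[CH:6]=[N+:3](/C)[CH2-:8].Br[C:5]#[CH:4]>>C=C[C@@H:6]1[N:3](C)[CH2:8][CH:4]=[C:5]1Br`

One class holds both reactions shown: taken from left to right as drawn, either one is a 1,3-dipolar cycloaddition of an azomethine ylide to an alkyne.

The acetyl member and the vinyl member share their alkyne and the five atoms that build the ring. On the left-hand side of each stand two molecules: bromoacetylene, with bromine on C5 and hydrogen on C4, and an ylide in which N3 carries a methyl group, a formal plus charge and a double bond to C6, while C8 is the methylene end with the formal minus charge. On the right-hand side stands one molecule, a five-membered ring of N3, C8, C4, C5 and C6. That ring has two bonds that the left-hand side lacks: C6-C5 and C8-C4. No bond is gone outright. C5-C4 is a triple bond on the left and a double bond on the right, C6-N3 is double on the left and single on the right, and the formal charges are gone. The one group that changes is the one on C6: an acetyl group in the acetyl member, a vinyl group in the vinyl member. On both sides it sits directly on C6, an atom whose bonds change; on the right, C6 is the ring carbon between N3 and C5.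

The level B3LYP-D3(BJ)/def2-SVP and the gas phase are common to the four reaction energies; a reaction energy is, for both members, the difference between the separate, relaxed molecules of the two sides, left-hand side subtracted from right-hand side; the same structures, optimised at B3LYP-D3(BJ)/def2-SVP, are used for both kinds of energy, and the harmonic frequencies come from that level; lower means further towards the negative; at 1.0 kcal/mol or less apart, two reaction energies are too close to call; in the free energies the temperature is 298.15 K and each molecule is an ideal gas at 1 atm; two molecules end as one in both reactions: translation and rotation are given up for vibration, a loss of entropy that the free energy counts and the electronic energy does not. Taken in electronic energy, the reaction energy is -75.0 kcal/mol in the acetyl member's case and -84.4 kcal/mol in the vinyl member's: the vinyl member is lower in reaction energy by 9.4 kcal/mol. In free energy the acetyl member shows a reaction energy of -59.7 kcal/mol, the vinyl member one of -67.5 kcal/mol; the vinyl member's reaction energy is the lower of the two, by 7.8 kcal/mol. Run the vinyl member's reaction forwards and the acetyl member's backwards, on paper: the energy of that exchange is the vinyl member's reaction energy less the acetyl member's. Between electronic energy and free energy the shifts in reaction energy are +15.3 kcal/mol for the acetyl member, +16.9 kcal/mol for the vinyl member; that takes the difference from -9.4 kcal/mol to -7.8 kcal/mol: a change of 1.6 kcal/mol. For 545 pairs from 374 reactions of the class, a pair's difference changes by a median of 0.7 kcal/mol, against 17.7 kcal/mol for a reaction energy alone, both as sizes; in eight pairs out of ten the change is 1.6 kcal/mol or less; for the 468 pairs that can be ranked in electronic energy, the ranking in free energy is the same in 429, reversed in none and too close to call in 39; this pair was itself counted. If a further pair from the class is to be judged, estimate the difference in free energy by the one in electronic energy; eight times out of ten the two lie within 1.6 kcal/mol; the ranking is kept in 429 of 468 ranked pairs; one reaction energy alone shifts by 17.7 kcal/mol in the median, at least double the 0.7 kcal/mol of a difference; agreement between the two settings is counted; the accuracy of the harmonic treatment is a separate matter. This pair: a change of 1.6 kcal/mol in the difference, within the 1.6 kcal/mol that covers eight pairs in ten; in electronic energy as in free energy, the lower reaction energy belongs to the vinyl member.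

How often such an estimate holds was counted on some computed cases of the class; for further cases it may hold less often.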